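At the reactant end of the path, every bond stands as drawn on the left of this reaction: `C1CC[CH:1]=[N+:8]([O-:5])C1.C[N:9]=[CH2:4]>>C[N:9]1[C@@H:1]2CCCC[N:8]2[O:5][CH2:4]1`. The step drawn here, read from left to right, is a 1,3-dipolar cycloaddition of a nitrone to an imine.

The molecule on the left is a six-membered ring that holds five carbon atoms and N8. C1 is joined to N8 by a double bond; N8 bears a formal positive charge, and O5, attached to N8, bears a formal negative charge. The molecule on the right is small: N9 is joined by a double bond to the methylene carbon C4 and carries a methyl group.

Reading across the arrow, two bonds form, C1-N9 and O5-C4. C1-N8 drops to a single bond, and N9-C4 drops to a single bond. O5 stays attached to N8 on both sides of the arrow, and N9 keeps its methyl group. The drawn product has no formal charges, and its new ring of five atoms, C1, N8, O5, C4 and N9, shares C1 and N8 with the six-membered ring. C1 now carries N9 as a new neighbour and is drawn as a stereocentre.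

The transition state in the calculation has a ring of five reacting atoms and is endo: the methyl group on N9 points to the side of N8.

Throughout, the level is B3LYP-D3(BJ)/def2-SVP in the gas phase and the energies are given in electronic energy, unless something else is named; a barrier is counted from the complex of the two partners. In addition, by bond order is meant the Wiberg bond order in the IAO basis.

The path runs in one stage. The atoms to look at on the climb are the pairs C1 and N9, and O5 and C4. 23% into the stretch of the path in which the bonds change, the electronic energy at B3LYP-D3(BJ)/def2-SVP in the gas phase stands at 6.4 kcal/mol above the complex of the two partners; C1-N9 is 2.33 Å long (bond order 0.14), O5-C4 is 2.28 Å long (0.17).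

Where does the transition state lie? The transition state lies at 52% of the stretch of the path in which the bonds change. How far have the two forming bonds come at that saddle point? The two forming bonds have made 42% of their change in bond order at the transition state, on average: by that measure (under 40% early, over 60% late) it is central; where it lies on the way, in per cent of the stretch, is another measure.

How high does the saddle point stand? The climb in the calculation comes out as a barrier in electronic energy above the complex of the two partners at B3LYP-D3(BJ)/def2-SVP in the gas phase that comes to 11.5 kcal/mol. Beside it stands a barrier in electronic energy above the complex of the two partners at ωB97M-V/def2-TZVP//B3LYP-D3(BJ)/def2-SVP in the gas phase that comes to 13.6 kcal/mol.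

On the product side of the saddle point, the bonds to read are again C1-N9 and O5-C4. 97% into the stretch of the path in which the bonds change, the electronic energy at B3LYP-D3(BJ)/def2-SVP in the gas phase stands at 10.2 kcal/mol below the complex of the two partners; C1-N9 is 1.51 Å long (bond order 0.93), O5-C4 is 1.56 Å long (0.84). The point at 97% of that stretch is not the path's end: its energy stands 4.3 kcal/mol above the minimum at the product end of the path. The calculation arrives at a -14.5 kcal/mol reaction energy in electronic energy between the minima at the two ends of the path at B3LYP-D3(BJ)/def2-SVP in the gas phase.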